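On seeing `O=Cc1ccc([C:2]#[N+:6][S-:1])cc1.[CH:7]#[CH:9]>>O=Cc1ccc(-[c:2]2[n:6][s:1][cH:9][cH:7]2)cc1`, the forecaster thought that the two ends of the sulfur-bearing chain should add across the triple bond and close a ring.

What do the structures themselves say? The step drawn here, read from left to right, is a 1,3-dipolar cycloaddition of a nitrile sulfide to an alkyne. Partner A is `O=Cc1ccc([C:2]#[N+:6][S-:1])cc1`, which bears S1, C2 and N6, and partner B is `[CH:7]#[CH:9]`, which bears C7 and C9. Two bonds form, C2-C7 and S1-C9, and a five-membered ring closes that holds S1, N6, C2, C7 and C9. The benzene ring carries C2 on one carbon and the aldehyde group para to it.

How high should the barrier be? The forecaster expected neither frontier interaction to be strongly favoured with so plain and symmetric an alkyne. It reasoned that a reactive nitrile sulfide should lower the electronic barrier. The entropy cost of bringing two molecules together was expected to add to the free energy barrier. The forecaster judged that the aldehyde group would have a small net effect.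

Where should the two new bonds stand at the transition state? The forecaster reasoned that sulfur was large and soft and that its bond to carbon would be long in the product. It also reasoned that the negative charge on sulfur would keep S1-C9 long. The forecaster expected S1-C9 to be the longer of the two bonds, with C2-C7 further along.

What should the transition state look like? The forecaster expected both distances to stay well above their product values. It reasoned that a reactive partner and a strongly exergonic ring closure should place the transition state early on the path.

Now to the calculation: what follows is free energy (low modes after Grimme, 1 M) at PBE0-D3(BJ)/def2-TZVP on geometries from B3LYP-D3(BJ)/def2-SVP in the gas phase wherever nothing else is named, with each barrier counted from the separated molecules.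

What does the whole step release? Across the drawing from left to right, the calculation has a -79.5 kcal/mol reaction energy in free energy (low modes after Grimme, 1 M) between the separate, relaxed molecules of the two sides at PBE0-D3(BJ)/def2-TZVP//B3LYP-D3(BJ)/def2-SVP in the gas phase.

What does it take to bring the partners to the transition state? The 12.9 kcal/mol of electronic energy to distort partner A, the 5.4 kcal/mol of electronic energy to distort partner B and the electronic interaction energy of -12.0 kcal/mol between them add up to the barrier of 6.3 kcal/mol in electronic energy above the separated molecules at B3LYP-D3(BJ)/def2-SVP in the gas phase. The climb that counts for this step is a barrier in free energy (low modes after Grimme, 1 M) above the separated molecules at PBE0-D3(BJ)/def2-TZVP//B3LYP-D3(BJ)/def2-SVP in the gas phase that comes to 15.9 kcal/mol. The blind forecast of 22.0 kcal/mol for the barrier in free energy (low modes after Grimme, 1 M) above the separated molecules at PBE0-D3(BJ)/def2-TZVP//B3LYP-D3(BJ)/def2-SVP in the gas phase lies 6.1 kcal/mol over the calculated value.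

Which lengths does the optimised structure have? On the carbon side it shows C2-C7 measuring 2.28 Å at the transition state. The forecast of 2.30 Å for C2-C7 is 0.02 Å longer than the calculated value and counts as a hit. On the sulfur side it shows S1-C9 measuring 2.78 Å. The forecast of 2.60 Å for S1-C9 is 0.18 Å shorter than the calculated value. The finished ring then has C2-C7 measuring 1.44 Å at the product end of the path and S1-C9 measuring 1.72 Å.

How far have the bonds come at that point? Charges are IAO charges and bond orders are Wiberg bond orders in the IAO basis, at B3LYP-D3(BJ)/def2-SVP. The two new bonds appear as C2-C7 with a bond order of 0.24 at the transition state and S1-C9 with a bond order of 0.22. Inside the two partners, the calculation shows C2-N6 with a bond order of 2.14 and C7-C9 with a bond order of 2.70. Between the partners, partner A has given up 0.03 e of charge at the transition state, and partner B has taken up 0.03 e of charge at the transition state. In terms of progress, C2-C7 has made 20% of its change in bond order at the transition state, and S1-C9 has made 17% of its change in bond order. C2-C7 and S1-C9 are about equally far along at the transition state, with a synchronicity of 0.94 at the transition state. The two forming bonds have made 18% of their change in bond order on average at the transition state. The blind forecast that the transition state would be early holds: this is an early transition state.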